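`C[S@:6](=[O:5])[S:4][CH2:1]CC#N`

Note to self, start from the drawing: S6 carries a methyl group, O5 and S4, and S4 carries C1, a methylene carbon bonded to a second methylene that bears the cyano group. The reaction as drawn: `C[S@:6](=[O:5])[S:4][CH2:1]CC#N>>C[S:6][OH:5].N#CC[CH:1]=[S:4]`. As drawn, from left to right, this step is a syn elimination of a thiosulfinate over five centres, giving a thiocarbonyl compound and a sulfenic acid. S6 is a stereocentre in the reactant, and O5 is double-bonded to it. Of the two hydrogens on C1, H1 passes to O5: the H1-C1 bond breaks and the H1-O5 bond forms. The S4-S6 bond breaks too, and the molecule comes apart into two. C1-S4 rises to a double bond. S6-O5 drops to a single bond. The thiocarbonyl product is `N#CC[CH:1]=[S:4]`. The sulfenic acid is `C[S:6][OH:5]`, with O5 as its hydroxyl oxygen. At the saddle point, H1, C1, S4, S6 and O5 form a ring of five atoms. The level is B3LYP-D3(BJ)/def2-SVP throughout, and the kind of energy is electronic; the zero of every barrier is the reactant at its lowest located minimum; the geometries are those optimised in the gas phase, and a solvent model enters by single-point energies on them. For this step a barrier of 16.1 kcal/mol in the gas phase stands beside one of 17.6 kcal/mol in a conductor-like polarizable continuum model of acetonitrile: a change of +1.5 kcal/mol. Looking at all 89 counted steps of this class, the median of the shifts is +0.9 kcal/mol, and +0.1 kcal/mol to +1.5 kcal/mol is the span of eight in ten; this step belongs to those counted and lies at the upper edge of that span. As for a further step of this class, add 0.9 kcal/mol to its barrier in the gas phase to estimate the one in the conductor-like model of acetonitrile; the margin that goes with the estimate is 0.8 kcal/mol, the farthest that the span runs from its median; what the margin covers is the shift's spread among the counted steps, not a model's error; with 0.8 kcal/mol of margin on 0.9 kcal/mol, eight cases of ten share the sign of the shift, while its size runs from +0.1 kcal/mol to +1.5 kcal/mol. For the step at hand, 16.1 kcal/mol plus 0.9 kcal/mol gives 17.0 kcal/mol; computed in the conductor-like model of acetonitrile, the barrier is 17.6 kcal/mol, and that leaves 0.6 kcal/mol, inside the margin; had nothing been added, 1.5 kcal/mol would lie between the two. A basis as small as def2-SVP describes oxidised sulfur poorly. B3LYP-D3(BJ)/def2-SVP puts this step's gas-phase barrier too low: on the same geometries ωB97M-V/def2-TZVP gives 26.1 kcal/mol.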